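`O=[C:6]1[CH2:3][CH:4]=[CH:2][C@@H:5](c2ccncc2)[O:7]1>>O=[C:6]=[O:7].c1cc(/[CH:5]=[CH:2]\[CH:4]=[CH2:3])ccn1`

`O=[C:6]1[CH2:3][CH:4]=[CH:2][C@H:5](C2CCCC2)[O:7]1>>O=[C:6]=[O:7].C1CCC(/[CH:5]=[CH:2]\[CH:4]=[CH2:3])C1`

Each of the two reactions drawn here, read from left to right, is a retro-hetero-Diels-Alder loss of carbon dioxide from a 3,6-dihydro-2-pyranone to a diene.

The single change between the two structures is the group on C5: a 4-pyridyl ring in the 4-pyridyl member, a cyclopentyl ring in the cyclopentyl member. Each reactant is a six-membered cyclic ester whose ring runs O7, C6, C3, C4, C2, C5 and back to O7. C6 is the carbonyl carbon of the ester, C3 is a methylene, C4 and C2 are the two carbons of the ring double bond, and C5 bears one hydrogen, the ring oxygen O7 and the varied group. Two bonds break in both reactions, C3-C6 and C5-O7, and no bond forms between atoms that were apart. Along the ring, C3-C4 rises to a double bond, C2-C5 rises to a double bond, C4-C2 drops to a single bond, and O7-C6 rises to a double bond. The varied group stands directly on a reacting atom, C5, one end of the breaking C5-O7 bond. The products are carbon dioxide, built from C6, O7 and the carbonyl oxygen, and a diene running C3, C4, C2, C5, with C3 as a methylene end and the varied group on the C5 end.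

Every barrier below is computed at B3LYP-D3(BJ)/def2-SVP in the gas phase; a gap is called only where it is larger than 1.0 kcal/mol; the zero of both barriers is the reactant at its lowest located minimum; both kinds of energy are asked on one set of geometries, optimised at B3LYP-D3(BJ)/def2-SVP, with the harmonic frequencies from there; the free energies are for 298.15 K, each molecule taken as an ideal gas at 1 atm.

In electronic energy one finds a barrier of 38.9 kcal/mol for the 4-pyridyl member and of 43.4 kcal/mol for the cyclopentyl member; the 4-pyridyl member's is the lower by 4.5 kcal/mol.

In free energy, the 4-pyridyl member has a barrier of 37.2 kcal/mol and the cyclopentyl member one of 40.4 kcal/mol: the two lie 3.2 kcal/mol apart, and the 4-pyridyl member has the lower barrier.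

Between electronic energy and free energy the two barriers move by -1.7 kcal/mol (the 4-pyridyl member) and -3.0 kcal/mol (the cyclopentyl member); the gap between the two, counted as the cyclopentyl member's barrier less the 4-pyridyl member's, changes from +4.5 kcal/mol to +3.2 kcal/mol, by 1.3 kcal/mol.

Across 387 counted pairs of 306 reactions in this class, a barrier's move has a median size of 2.1 kcal/mol, a gap's move one of 0.5 kcal/mol, and eight of ten gaps move by no more than 1.1 kcal/mol; counted over the 267 pairs whose gap is called in electronic energy: the same order in free energy in 242, the other order in 1, too close to call in 24; this pair is one of those counted.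

As for a further pair of this class, the estimate of the gap in free energy is the gap in electronic energy, to within 1.1 kcal/mol in eight cases of ten; a barrier by itself moves by 2.1 kcal/mol in the median, at least twice as far as a gap (0.5 kcal/mol); how true the harmonic treatment is lies outside these numbers.

Worked on this pair: a move of 1.3 kcal/mol, beyond the 1.1 kcal/mol that eight of ten keep; the order of the two holds, with the 4-pyridyl member the lower in electronic energy as in free energy.

How often such an estimate holds was counted on some computed cases of the class; for further cases it may hold less often.

Outside that comparison, on the same geometries, the more reliable ωB97M-V/def2-TZVP gives electronic barriers of 46.7 kcal/mol for the 4-pyridyl member and 49.7 kcal/mol for the cyclopentyl member.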